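How high is the barrier for this step? I start with the drawing. `[Au+:7]<-1(<-[C:4](C)#[C:2]1c1c(n(c(C(OCC)=O)c1N)-n1c(nc2ccccc2c1=[O:3])C)[NH2:5])<-[P:1](C(C)(C)C)(c1ccccc1-c1ccccc1)C(C)(C)C>>[Au:7](<-[P:1](C(C)(C)C)(c1c(-c2ccccc2)cccc1)C(C)(C)C)[C:2]1=[C:4](C)[NH2+:5]c2c1c(c(C(OCC)=O)n2-n1c(C)nc2ccccc2c1=[O:3])N`. A neural network potential named OrbMol v2 provided both energies and geometries. I name the step next. The step is the attack of an ortho heteroatom on an aryl alkyne bound to gold. Now I read the metal. The ligands of Au7 at the start include a biphenylyl di-tert-butylphosphine. The other partner on Au7 is the alkyne, held side-on through C2 and C4. The complex is a cation with one charge, taken without a counterion. I follow the alkyne outward. C4 carries a methyl group. C2 is bonded to a pyrrole carbon. The neighbouring pyrrole carbon carries the amino nitrogen N5, with H5 on it. The same pyrrole also holds an ethyl ester and a second amino group. Its ring nitrogen is bonded to the ring nitrogen of a methyl quinazolinone. That unit is a six-membered ring fused to a benzene ring, and O3 is its carbonyl oxygen.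

Now I compare the two ends. In the drawing C4-N5 forms, and Au7-C4 breaks. At the end a new five-membered ring holds C2, C4, N5 and the two pyrrole carbons. Au7 ends on C2, and N5 carries H5 and a second hydrogen.

The drawing leaves several things open. How far along is C4-N5 at the top? Does Au7 slide from C4 onto C2? Does the alkyne stretch? Does the phosphine stay in place on Au7? Does H5 reach O3? And how does the energy run?

I want the geometry first, and I begin with the new ring. At the top C4-N5 is 2.18 Å, at the finish 1.54 Å. Then I turn to the metal. Au7-C4 passes from 2.23 Å at the outset to 2.85 Å at the top and to 3.07 Å at the finish. Au7-C2 goes from 2.36 Å at the outset to 2.09 Å at the top and to 2.06 Å at the finish. I look at the alkyne carbons. At the top C2-C4 stands at 1.27 Å; it is 1.23 Å at the outset and 1.34 Å at the finish. The angle Au7-C2-C4 reads 114° at the top, against 69° at the outset and 128° at the finish. I check the phosphine. Au7-P1 is 2.32 Å at the outset, 2.32 Å at the top and 2.33 Å at the finish. At the top the angle P1-Au7-C2 is 175°, at the finish 176°. I look across to the quinazolinone. At the top H5···O3 measures 2.3 Å; it is 4.3 Å at the outset and 1.9 Å at the finish.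

Now I go to the energies. OrbMol v2 aims to copy ωB97M-V/def2-TZVPD; a small network taught at this level on similar steps corrected its electronic energies. Zero-point energy is left out of the electronic energies. The zero is the starting minimum, in gas-phase electronic energy. The climb ends at a saddle point 26.3 kcal/mol above the start. The barrier belongs to one starting conformer. The step ends 15.7 kcal/mol above its start. From the finish I read an activation barrier of 10.6 kcal/mol for the way back.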